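What exactly is meant by "the barrier" of this step, and how high is it?

Start with the drawing: `C[C:3]([CH:6]=[CH2:1])=[CH2:4].Fc1cc(F)cc(C[CH:2]=[O:8])c1>>C[C:3]1=[CH:6][CH2:1][C@H:2](Cc2cc(F)cc(F)c2)[O:8][CH2:4]1`. In the diene, C3 carries a methyl group and is joined to the terminal methylene C4. C3 is also joined to C6, which leads to the other terminal methylene, C1. The aldehyde carbon C2 carries O8, one hydrogen and a methylene group, and that methylene leads on to a ring with two fluorines. Reading across the arrow, C1-C2 and C4-O8 form. C2-O8 drops to a single bond, as do C1-C6 and C3-C4, while C6-C3 rises to a double bond. The product holds a six-membered ring with one oxygen.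

The step drawn here, read from left to right, is a hetero-Diels-Alder reaction of a diene with a heterodienophile.

The forecaster reasoned that the aldehyde would be a poor dienophile, with a strong carbon-oxygen double bond and an unoccupied orbital not strongly lowered. The forecaster thought the difluorophenyl group one carbon away would help only weakly by induction. Both points should weigh on the barrier. For the overall energy, the forecaster reasoned that the step would trade a strong carbon-oxygen pi bond and a carbon-carbon pi bond for two sigma bonds. It expected a downhill step, with a gain less than in an all-carbon cycloaddition.

Any number needs a convention. Unless something else is named, barriers are counted from the separated molecules and given in electronic energy, in the gas phase, at ωB97M-V/def2-TZVP//B3LYP-D3(BJ)/def2-SVP. This step's numbers are for its exo transition state. The calculation gives a 25.7 kcal/mol barrier at ωB97M-V/def2-TZVP//B3LYP-D3(BJ)/def2-SVP in the gas phase, in electronic energy, above the separated molecules. The blind forecast of 31.0 kcal/mol for the barrier in electronic energy above the separated molecules at ωB97M-V/def2-TZVP//B3LYP-D3(BJ)/def2-SVP in the gas phase lies 5.3 kcal/mol over the calculated value.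

That is one possible count among several. A second zero is the complex of the two partners, the minimum at the reactant end of the path. From there the count comes to a 29.1 kcal/mol barrier at ωB97M-V/def2-TZVP//B3LYP-D3(BJ)/def2-SVP in the gas phase, in electronic energy, above the complex of the two partners. The same comparison can be made with the method used for the geometries. Counted from the complex of the two partners the barrier in electronic energy at B3LYP-D3(BJ)/def2-SVP in the gas phase is 5.4 kcal/mol higher than counted from the separated molecules. Keep basis-set superposition in mind: with a double-zeta basis, partners that sit close use each other's basis functions, so the complex and the saddle point both come out a few kcal/mol too low relative to the separated molecules.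

Now the method itself. Keep the structures fixed and change only how their energies are evaluated. Side by side, with the saddle point and the minima on both sides kept as optimised at B3LYP-D3(BJ)/def2-SVP, the barrier in electronic energy above the separated molecules in the gas phase comes to 19.2 kcal/mol at B3LYP-D3(BJ)/def2-SVP, 18.0 kcal/mol at B3LYP-D3(BJ)/6-31G(d), 23.3 kcal/mol at B3LYP-D3(BJ)/def2-TZVP, 25.9 kcal/mol at M06-2X/def2-TZVP and 25.7 kcal/mol at ωB97M-V/def2-TZVP. One change of basis comes first. In electronic energy in the gas phase, the change from B3LYP-D3(BJ)/def2-SVP to B3LYP-D3(BJ)/6-31G(d)//B3LYP-D3(BJ)/def2-SVP lowers the barrier, counted from the separated molecules, by 1.2 kcal/mol. A second change of basis comes next. In electronic energy in the gas phase, the change from B3LYP-D3(BJ)/def2-SVP to B3LYP-D3(BJ)/def2-TZVP//B3LYP-D3(BJ)/def2-SVP raises the barrier, counted from the separated molecules, by 4.1 kcal/mol. The last comparison changes the functional as well. In electronic energy in the gas phase, the change from B3LYP-D3(BJ)/def2-SVP to M06-2X/def2-TZVP//B3LYP-D3(BJ)/def2-SVP raises the barrier, counted from the separated molecules, by 6.7 kcal/mol.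

Where does the step lead? The path ends with a -26.3 kcal/mol reaction energy at ωB97M-V/def2-TZVP//B3LYP-D3(BJ)/def2-SVP in the gas phase, in electronic energy, between the minima at the two ends of the path. It also carries a -24.4 kcal/mol reaction energy at B3LYP-D3(BJ)/def2-SVP in the gas phase, in electronic energy, between the minima at the two ends of the path. The overall step has a -30.0 kcal/mol reaction energy at ωB97M-V/def2-TZVP//B3LYP-D3(BJ)/def2-SVP in the gas phase, in electronic energy, between the separate, relaxed molecules of the two sides. The blind forecast of -17.0 kcal/mol for the reaction energy in electronic energy between the separate, relaxed molecules of the two sides at ωB97M-V/def2-TZVP//B3LYP-D3(BJ)/def2-SVP in the gas phase lies 13.0 kcal/mol over the calculated value.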